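`N[C:1](O)=[O:2].C[NH:5][CH:6](C)C`

Start with what sits on the reacting atoms. C1 carries an amino group and a hydroxyl group, and it is doubly bonded to O2. N5 carries a methyl group and a hydrogen, and it is bonded to C6. C6 in turn carries two methyl groups. The reaction as drawn is `N[C:1](O)=[O:2].C[NH:5][CH:6](C)C>>C[NH:5][C@:1](N)(O)[O:2][CH:6](C)C`.

Which bonds must change? N5-C1 forms, C6-O2 forms, C6-N5 breaks, and C1-O2 drops to a single bond. On the right of the arrow C1 has four single-bonded neighbours: N5, the amino nitrogen, the hydroxyl oxygen and O2. C6 now sits on O2 with its two methyl groups, and N5 keeps its methyl group and its hydrogen. The amino and hydroxyl groups stay on C1 throughout the drawn change. At the transition state the reacting atoms form a ring of four atoms: N5, C1, O2 and C6.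

How costly should such an exchange be? The forecaster reasoned that an alkyl carbon passing between two heteroatoms through this ring would have to cross a partly cationic state. It argued that the groups on C1 and N5 could not remove the intrinsic cost of that shift.

In what sequence should the bonds move? The forecaster expected N5 to bind C1 first and to take on partial positive charge. That charge should weaken C6-N5, so that this bond would change earlier than C6-O2.

Where should the transition state lie, and how many stages should the path have? The forecaster judged the migration to be the costly part. It expected a late transition state with C6-N5 largely broken and C6 still moving toward O2. The addition of nitrogen should precede the alkyl transfer, and the forecaster concluded that the path would run in two stages.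

Now the path itself. The level is B3LYP-D3(BJ)/def2-SVP in the gas phase and the energies are given in electronic energy, unless something else is named; a barrier is counted from the complex of the two partners. By bond order is meant the Wiberg bond order in the IAO basis, by charge the IAO charge. Look at the ring of N5, C1, O2 and C6 on the climb: at 24% of the stretch of the path in which the bonds change the electronic energy at B3LYP-D3(BJ)/def2-SVP in the gas phase is 29.7 kcal/mol above the complex of the two partners, with N5-C1 at 1.77 Å (bond order 0.49), C6-O2 at 2.68 Å (0.00), C6-N5 at 1.53 Å (0.94).

Do the bonds change together or one after the other? Along the path N5-C1 changes before C6-N5, and along the path N5-C1 changes before C6-O2. Turning to the two bonds at C6: the blind forecast that C6-N5 would change before C6-O2 along the path has the numbers leaning in its favour: they put C6-N5 ahead, though not by enough on every measure for a firm call. The forecast that the path would run in two stages does not hold: the path runs in one stage.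

Where does the transition state lie? The transition state comes at 72% of the stretch of the path in which the bonds change. N5-C1 is further along than C6-N5 at the transition state, and at the transition state, C6-N5 is further along than C6-O2. The blind forecast that the transition state would be late holds: judged by how far the bond changes have come, the transition state is late. A neighbouring point of the path shows the ring in this region: at 75% of the stretch of the path in which the bonds change the electronic energy at B3LYP-D3(BJ)/def2-SVP in the gas phase is 78.9 kcal/mol above the complex of the two partners, with N5-C1 at 1.48 Å (bond order 0.89), C6-O2 at 2.13 Å (0.39), C6-N5 at 2.28 Å (0.29).

How high is the saddle point? The calculation finds a 79.5 kcal/mol barrier in electronic energy above the complex of the two partners at B3LYP-D3(BJ)/def2-SVP in the gas phase. A second level gives an 81.0 kcal/mol barrier in electronic energy above the complex of the two partners at ωB97M-V/def2-TZVP//B3LYP-D3(BJ)/def2-SVP in the gas phase. On the height of the climb, the blind forecast of 50.0 kcal/mol for the barrier in electronic energy above the complex of the two partners at B3LYP-D3(BJ)/def2-SVP in the gas phase came out 29.5 kcal/mol too low.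

What remains of the ring at the close of the stretch? Then look at the same three bonds once more: at 99% of the stretch of the path in which the bonds change the electronic energy at B3LYP-D3(BJ)/def2-SVP in the gas phase is 45.9 kcal/mol above the complex of the two partners, with N5-C1 at 1.44 Å (bond order 0.98), C6-O2 at 1.68 Å (0.79), C6-N5 at 2.48 Å (0.04). At 99% of that stretch the path is not yet at its end: the energy there lies 26.2 kcal/mol above the minimum at the product end of the path. The step carries a reaction energy of 19.7 kcal/mol in electronic energy between the minima at the two ends of the path at B3LYP-D3(BJ)/def2-SVP in the gas phase.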